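At the reactant end of the path, every bond still stands as drawn in `C[Si](C)(C)C[C-:4]([CH:8]=[CH2:7])[N+:3]#[C:1]C`. The other end of the path holds `C[Si](C)(C)C[C:4]1=[CH:8][CH2:7][C:1](C)=[N:3]1`. As drawn, from left to right, this step is a 1,5-electrocyclisation of a C-vinyl nitrile ylide.

What sits on the atoms of the open molecule? C4 is its centre and bears the formal negative charge. It has three neighbours: the methylene carbon of the trimethylsilylmethyl group, the vinyl carbon C8, and N3. The silicon of that group lies one carbon away from C4 and carries three methyl groups. N3 bears the formal positive charge and is triple-bonded to C1, and C1 carries a methyl group. C8 has one hydrogen, and C7 is a methylene end with two.

Which atoms have to meet? C7 and C1 stand at the two ends of the run of atoms C7, C8, C4, N3, C1. C1-C7 forms, and this is the new bond of the step. One bond forms, and none breaks.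

What ring results? The product holds a five-membered ring. Going round it, one meets C4, C8, C7, C1 and N3. The methyl group stays on C1 and the trimethylsilylmethyl group stays on C4, so these two groups stand on the two ring carbons bonded to N3.

What becomes of the multiple bonds? C8-C7 drops to a single bond, and C4-C8 rises to a double bond. C8 keeps its one hydrogen, and C7, with its two hydrogens, becomes the ring methylene between C8 and C1. The carbon-nitrogen triple bond of the open molecule appears in the product as a carbon-nitrogen double bond. C4 and N3 are joined by a single line in both drawings. Neither formal charge remains in the drawn product.

How far along the path does the saddle point of this step lie, and where does that stand among the steps of its class?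

How far a bond has come means the share that it has made of its change in Wiberg bond order between the path's two ends; energies are electronic, at B3LYP-D3(BJ)/def2-SVP, in the gas phase, counted from the minimum at the reactant end of the path. This step's barrier is 11.6 kcal/mol and its reaction energy -44.4 kcal/mol. The saddle point in numbers: C1-C7 2.45 Å (bond order 0.31). The 66 steps of its class, computed alike, have a median of 25% for how far the forming bond has come at the saddle point, and eight of ten lie between 24% and 25%; here it is 24%: this step lies at the lower edge of that span, within a point of its end. Halved at the median of their reaction energies, -42.9 kcal/mol, these steps show a median of 24% at the saddle points of the more downhill half and of 25% in the other half: within a point of each other: in this class the two halves do not part; this step is of the more downhill half. From class to class: of the 154 classes computed alike, the third whose median reaction energies are the most downhill (-108.0 kcal/mol to -35.0 kcal/mol) has its classes' saddle points at a median of 26%, the middle third 39%, the third at the uphill end (-10.0 kcal/mol to +38.3 kcal/mol) 51%; this step's class, at -42.9 kcal/mol, is of the first third; for related steps textbooks know this direction, the more downhill the earlier the saddle point, as the Hammond postulate. A next step of this step's class has one point to allow for around the class's median: eight of ten or more of its steps keep within that. On the same geometries the more reliable ωB97M-V/def2-TZVP gives this step a reaction energy of -53.3 kcal/mol. At ωB97M-V/def2-TZVP the median reaction energy for this step's class would be about -51 kcal/mol in place of -42.9 kcal/mol.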